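`CCCc1ccc([N:4]2[CH2:2][C:8]2(C#N)C#N)cc1`

I look at the drawn ring first. It is a three-membered ring of one nitrogen and two carbons. The nitrogen is N4, and it carries an aryl ring. C2 is a bare methylene carbon. C8 carries two cyano groups. The propyl member is `CCCc1ccc([N:4]2[CH2:2][C:8]2(C#N)C#N)cc1` and the trifluoroacetyl member is `N#C[C:8]1(C#N)[CH2:2][N:4]1c1ccc(C(=O)C(F)(F)F)cc1`. I compare them and find one difference: the group para to N4 on the aryl ring. That group sits on no reacting atom and next to none. I write the step down as `CCCc1ccc([N:4]2[CH2:2][C:8]2(C#N)C#N)cc1>>CCCc1ccc([N+:4](=[CH2:2])[C-:8](C#N)C#N)cc1`. C8-C2 breaks. N4-C2 gains double-bond character. C8 ends with a formal negative charge and N4 with a formal positive one.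

Now I turn to what the forecaster made of the para group. The forecaster reasoned that the nitrogen lone pair would feed the developing double bond to C2. It reasoned that the propyl group would leave that lone pair available. The forecaster expected the trifluoroacetyl group to pull that lone pair toward its carbonyl and make N4 a poorer donor. The two cyano groups at C8 should serve both members alike. The forecaster expected the propyl member to have the lower barrier. It also guessed a size for that gap from the one ring between the group and N4.

The level is ωB97M-V/def2-TZVP//B3LYP-D3(BJ)/def2-SVP in the gas phase and the energies are given in electronic energy, unless something else is named; a barrier is counted from the reactant at its lowest located minimum. For the barriers themselves, the blind forecast that the propyl member would have the lower barrier holds: the barrier in electronic energy above the reactant at its lowest located minimum at ωB97M-V/def2-TZVP//B3LYP-D3(BJ)/def2-SVP in the gas phase for the trifluoroacetyl member, 33.5 kcal/mol, is higher than that for the propyl member, 32.2 kcal/mol. The blind forecast of 3.0 kcal/mol for the gap by which the propyl member would lie below the other, both barriers taken in electronic energy above the reactant at its lowest located minimum at ωB97M-V/def2-TZVP//B3LYP-D3(BJ)/def2-SVP in the gas phase, came out 1.7 kcal/mol too large, which counts as a hit. With the para group swapped, the barrier in electronic energy above the reactant at its lowest located minimum at ωB97M-V/def2-TZVP//B3LYP-D3(BJ)/def2-SVP in the gas phase of the propyl member lies 1.3 kcal/mol below that of the trifluoroacetyl member.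

Now I look inside each transition state. The bond I ask about is C8-C2. Bond orders are Wiberg bond orders in the IAO basis, at B3LYP-D3(BJ)/def2-SVP. The two members are about the same in the C8-C2 distance and the share of its change in bond order that C8-C2 has made, all at the transition state. The transition state is central in both members.

Where does the step end for each member? The reaction energy in electronic energy between the separate, relaxed molecules of the two sides at ωB97M-V/def2-TZVP//B3LYP-D3(BJ)/def2-SVP in the gas phase for the trifluoroacetyl member, 9.0 kcal/mol, is higher than that for the propyl member, 5.8 kcal/mol.

One last pair of barriers remains. The barrier in electronic energy above the reactant at its lowest located minimum at B3LYP-D3(BJ)/def2-SVP in the gas phase for the trifluoroacetyl member, 25.1 kcal/mol, and that for the propyl member, 24.2 kcal/mol, are about the same.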